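`C/[CH:3]=[CH:8]/[CH:9]=[CH:1]/Cl.FC(F)(F)[CH:6]=[O:5]>>C[C@H:3]1[CH:8]=[CH:9][C@@H:1](Cl)[O:5][C@H:6]1C(F)(F)F`

`C/[CH:3]=[CH:8]/[CH:9]=[CH:1]/Cl.C[CH:6]=[O:5]>>C[C@@H:3]1[CH:8]=[CH:9][C@H:1](Cl)[O:5][C@@H:6]1C`

Read from left to right, both reactions drawn here are of one class: each is a hetero-Diels-Alder reaction of a diene with a heterodienophile.

The single change between the two structures is the group on C6: the trifluoromethyl member carries a trifluoromethyl group there, and the methyl member carries a methyl group. C6 is the aldehyde carbon of the heterodienophile, which is trifluoroacetaldehyde in the trifluoromethyl member and acetaldehyde in the methyl member. It is doubly bonded to O5 and carries one hydrogen. The varied group therefore sits directly on a reacting atom, one that takes up a new bond. The diene is the same molecule in both members: a chain of C3, C8, C9 and C1 with double bonds at C3-C8 and C9-C1, a methyl group on C3 and a chlorine atom on C1. Two bonds form in each reaction: C3-C6 joins carbon to carbon, and C1-O5 joins the chlorine-bearing carbon to the aldehyde oxygen. In the same step, C3-C8, C9-C1 and C6-O5 each drop to a single bond, and C8-C9 rises to a double bond. Each product is a six-membered ring of C3, C8, C9, C1, O5 and C6, with chlorine on C1 and methyl on C3. The varied group stays on C6, the ring neighbour of C3 and O5.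

Both members' barriers are counted from the separated molecules; each structure is optimised at B3LYP-D3(BJ)/def2-SVP, and the harmonic frequencies are computed on it at the same level; the level B3LYP-D3(BJ)/def2-SVP and the gas phase hold for every barrier here; at 1.0 kcal/mol or less a gap counts as too close to call; the free energies are for 298.15 K, each molecule taken as an ideal gas at 1 atm; from two separated molecules a barrier in free energy also counts the free motion that is lost when the two move as one at the saddle point, which the electronic energy leaves out. In electronic energy one finds a barrier of 11.6 kcal/mol for the trifluoromethyl member and of 21.9 kcal/mol for the methyl member; the gap is 10.3 kcal/mol, and the lower barrier is the trifluoromethyl member's. The trifluoromethyl member's barrier stands at 27.6 kcal/mol and the methyl member's at 37.6 kcal/mol in free energy; the trifluoromethyl member's is the lower by 10.0 kcal/mol. From electronic energy to free energy the trifluoromethyl member's barrier moves by +16.0 kcal/mol and the methyl member's by +15.7 kcal/mol; the gap between the two, counted as the methyl member's barrier less the trifluoromethyl member's, changes from +10.3 kcal/mol to +10.0 kcal/mol, by 0.3 kcal/mol. Over 509 counted pairs, made of 516 reactions of this class, barriers move by 15.2 kcal/mol in the median, gaps by 0.4 kcal/mol, each taken without its sign; in eight of ten pairs the gap moves by 0.7 kcal/mol at most; among the 357 pairs with a called gap in electronic energy the order is the same in free energy for 325, the other way round for none and too close to call for 32; this pair is among those counted. If a further pair of this class is in question, the estimate of the gap in free energy is the gap in electronic energy, to within 0.7 kcal/mol in eight cases of ten; a single barrier is another matter: its median move, 15.2 kcal/mol, is at least twice the gap's, 0.4 kcal/mol; these numbers leave aside how near the harmonic treatment comes to the truth. With 0.3 kcal/mol, the move of this pair's gap lies within the 0.7 kcal/mol that eight of ten keep; the order of the two holds, with the trifluoromethyl member the lower in electronic energy as in free energy.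

How often such an estimate holds was counted on some computed cases of the class; for further cases it may hold less often.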